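Question: for the rearrangement `Fc1cccc([C@@H:6]([O:2][CH:3]=[CH2:1])[CH:5]=[CH2:9])c1>>Fc1cccc(/[CH:6]=[CH:5]\[CH2:9][CH2:1][CH:3]=[O:2])c1`, passing through a chair-shaped ring of six reacting atoms, how high is the barrier, how long are the two changing bonds at the saddle point, and where along the way does the saddle point lie?

The forecaster thought at once of a shift around a loop of six atoms, with all the bonding changes expected in a single event. The drawn structures give the frame for that thought. In the reactant `[CH2:1]=[CH:3][O:2][C@@H:6]([CH:5]=[CH2:9])c1cccc(F)c1` the oxygen O2 links the vinyl carbon C3 to the carbon C6. C6 also carries the fluorophenyl ring and the vinyl group made of C5 and C9. In the product `[O:2]=[CH:3][CH2:1][CH2:9]/[CH:5]=[CH:6]\c1cccc(F)c1` the bond O2-C6 is lost, and C1-C9 is the new bond between the two former methylene ends. C3-O2 rises to a double bond, which makes the aldehyde. C6-C5 rises to a double bond as well, and it stands next to the aryl ring. C1-C3 drops to a single bond. C5-C9 drops to a single bond too.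

The forecaster reasoned mostly from the substituent on C6. It expected some positive character to develop on that carbon while the oxygen departs. The forecaster thought that the aryl ring would stabilise this character, even with a fluorine in the meta position. The forecaster also pictured the aryl ring entering into conjugation with the new double bond of the product. From both points the forecaster concluded that the barrier should come out below that of an allyl vinyl ether without substituents. The same stabilisation was expected to let the cleavage at oxygen run ahead of the carbon-carbon closure. The forecaster reasoned that the two methylene ends would meet unhindered, but that their bond would still be long at the saddle point. The breaking bond was expected to be clearly stretched there. With one bond advanced and the other behind, the forecaster judged that the geometry as a whole would stand midway between the two sides, and it guessed a central transition state.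

Now the calculation, beginning with the geometry. The optimised saddle point has a single imaginary frequency of 374i cm-1, and the motion that belongs to it involves both changing bonds. The forming bond comes out as C1-C9 at 2.43 Å at the transition state, on its way to C1-C9 at 1.55 Å at the product end of the path. On this distance, the blind forecast of 2.30 Å for C1-C9 at the transition state was 0.13 Å too short, which counts as a hit. The carbon-oxygen bond starts as O2-C6 at 1.43 Å at the reactant end of the path, and the saddle point shows O2-C6 at 1.95 Å at the transition state. The forecast of 2.00 Å for O2-C6 was 0.05 Å too long, which counts as a hit.

How far have the bonds come in terms of bonding? A word on terms is needed here: by bond order is meant the Wiberg bond order in the IAO basis, by charge the IAO charge, at B3LYP-D3(BJ)/def2-SVP. The computed structure has C1-C9 with a bond order of 0.27 at the transition state and O2-C6 with a bond order of 0.41. Counted as progress, C1-C9 stands at 28% of its change in bond order, while O2-C6 stands at 56% of its change in bond order. For the pair, the two forming and breaking bonds have made 42% of their change in bond order on average. The four bonds of the loop that only change their order appear as C3-O2 with a bond order of 1.37, C6-C5 with a bond order of 1.32 and C1-C3 with a bond order of 1.55, with C5-C9 with a bond order of 1.59 closing the ring. As to where the saddle point lies, the blind forecast that the transition state would be central holds: the transition state is central.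

What remains is the energy, and its convention has to be fixed beforehand: barriers are counted from the reactant at its lowest located minimum; unless something else is named they are given in electronic energy, in the gas phase, at ωB97M-V/def2-TZVP//B3LYP-D3(BJ)/def2-SVP. Across the whole step the calculation gives a reaction energy in electronic energy between the separate, relaxed molecules of the two sides at ωB97M-V/def2-TZVP//B3LYP-D3(BJ)/def2-SVP in the gas phase that comes to -17.8 kcal/mol. The climb to the chair saddle point amounts to a 32.2 kcal/mol barrier in electronic energy above the reactant at its lowest located minimum at ωB97M-V/def2-TZVP//B3LYP-D3(BJ)/def2-SVP in the gas phase. Set against this number, the blind forecast of 25.0 kcal/mol for the barrier in electronic energy above the reactant at its lowest located minimum at ωB97M-V/def2-TZVP//B3LYP-D3(BJ)/def2-SVP in the gas phase was 7.2 kcal/mol too low.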